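Take the reaction as drawn, `C/[C:3](=[CH:8]/[C:7](c1ccc([N+](=O)[O-])cc1)=[O:2])[O:5][CH:4]=O>>C[C:3](/[CH:8]=[C:7](/c1ccc([N+](=O)[O-])cc1)[O:2][CH:4]=O)=[O:5]`, and look for the bonds to make and break: O2-C4 and O5-C4. The step drawn here, read from left to right, is a 1,5-shift of an acyl group between the two oxygens of an enol ester of a 1,3-dicarbonyl compound.

The reactant is a formate ester of an enol, and the acyl group in question is the formyl group. C4 carries one hydrogen and a doubly bonded oxygen that has no label, and its single bond to the rest of the molecule runs to O5. O5 sits on C3, which also carries a methyl group and is joined by a double bond to C8. C8 carries one hydrogen and a single bond to C7. C7 is a ketone carbon: it has a double bond to O2 and carries a benzene ring with a nitro group at the para position. The chain O5, C3, C8, C7, O2 links the two oxygens.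

O2-C4 forms and O5-C4 breaks, so the formyl group passes from O5 to O2. Along the chain, C7-C8 rises to a double bond, C3-O5 rises to a double bond, O2-C7 drops to a single bond and C8-C3 drops to a single bond. In the product, C3 is the ketone carbon, with O5 as its carbonyl oxygen beside the methyl group, and C7 is the enol carbon, bearing the benzene ring and O2 with the formyl group on it. The two molecules are neutral isomers, and the bonds of the methyl group, the benzene ring and the nitro group stand on no list of changes.

On geometries from B3LYP-D3(BJ)/def2-SVP throughout: electronic energies in the gas phase, with barriers from the reactant at its lowest located minimum. -0.5 kcal/mol: by so much this step's barrier moves from B3LYP-D3(BJ)/def2-SVP, 10.6 kcal/mol, to B3LYP-D3(BJ)/def2-TZVP, 10.1 kcal/mol. Among the 160 steps of its class computed alike the median move is -0.1 kcal/mol; between -0.5 kcal/mol and +0.7 kcal/mol lie eight of ten: this step lies at the lower edge of that span. The class's median move, -0.1 kcal/mol, is small: what counts on a next step of this class computed alike is the allowance: the barrier at B3LYP-D3(BJ)/def2-SVP with the median added came within 0.8 kcal/mol of the barrier at B3LYP-D3(BJ)/def2-TZVP in eight of ten or more of these steps. For this step too the sum came within the allowance: 10.5 kcal/mol, 0.4 kcal/mol from its barrier at B3LYP-D3(BJ)/def2-TZVP.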